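Start with the groups at the reacting atoms in `C/[CH:9]=[N:3]/C[NH:8][CH:7]=O>>C[CH:9]([N:3]1C[NH:8]1)[CH:7]=O`: a methyl group sits on C9, and a formyl group, with its carbon C7, sits on N8. The steps classed with this one are steps that start from one molecule, taken from two public data sets and computed anew; they share one pattern of bonds with it: a carbon-carbon bond forms, a nitrogen-nitrogen bond forms, a carbon-nitrogen bond breaks and a carbon-nitrogen double bond becomes a single bond. Membership goes by the changing bonds and by which of them share an atom, not by what else the molecule bears; the largest member has 10 non-hydrogen atoms. What is the reactant, then? It is an open chain. C9 is an imine carbon, joined by a double bond to N3, and a methylene carbon links N3 to N8. N8 is an amide nitrogen carrying one hydrogen, and C7 carries one hydrogen and a double bond to oxygen. Which bonds change? N8-C7 breaks, and C7-C9 forms, which moves the formyl group from N8 to C9. N8-N3 forms, and C9-N3 drops to a single bond. At the saddle point, C7, C9, N3 and N8 make up a ring of four atoms. And what is new in the product? A three-membered ring of N3, N8 and the methylene carbon is new. C9 now bears the methyl group, the formyl group, one hydrogen and N3. Electronic energies in the gas phase, barriers from the minimum at the reactant end of the path; both levels on geometries from B3LYP-D3(BJ)/def2-SVP. This step's barrier reads 94.8 kcal/mol at B3LYP-D3(BJ)/def2-SVP and 96.3 kcal/mol at ωB97M-V/def2-TZVP, a move by +1.5 kcal/mol. In its class, 35 steps computed alike, the same change comes to +0.2 kcal/mol in the median and to between -2.5 kcal/mol and +3.2 kcal/mol in eight of ten: this step lies inside that span. The class's median move is small, +0.2 kcal/mol, so it is the allowance that counts; the barrier at ωB97M-V/def2-TZVP of a next step computed alike is estimated by its barrier at B3LYP-D3(BJ)/def2-SVP with the class's median added, give or take 3.0 kcal/mol: the sum lay that near in eight of ten or more of the steps counted. Two distances for this step: 1.5 kcal/mol between its barriers at B3LYP-D3(BJ)/def2-SVP and at ωB97M-V/def2-TZVP as they stand, 1.3 kcal/mol once the median is added (95.0 kcal/mol): the latter is within the allowance. This step is itself among the 35 steps counted.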